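The 2-pyridyl member is `c1ccc([C:5]2=[CH:3][C@@H:7]3O[C@H:8]2[CH:2]=[CH:9]3)nc1>>[CH:9]#[CH:2].c1ccc(-[c:5]2[cH:8]o[cH:7][cH:3]2)nc1`, and the 2-furyl member is `c1coc([C:5]2=[CH:3][C@H:7]3O[C@@H:8]2[CH:2]=[CH:9]3)c1>>[CH:9]#[CH:2].c1coc(-[c:5]2[cH:8]o[cH:7][cH:3]2)c1`. The pair shown is made of two reactions of a single class: each time, from left to right as drawn, a retro-Diels-Alder loss of an alkyne from a 7-oxanorbornadiene to a furan.

Both reactions start from the same bicycle and show the same bond changes at the same labelled atoms. Its bridgeheads, C7 and C8, are linked by one oxygen atom and by two carbon bridges, C5-C3 and C9-C2, each drawn with a double bond. On the left-hand side of each reaction stands this one molecule; on the right-hand side stand two, an alkyne made of C9 and C2 and a furan whose ring holds C5, C3, C7, C8 and the oxygen atom. Two bonds break, C8-C2 and C7-C9, and the right-hand side has no new bond between atoms that are unbonded on the left. C8-C5 and C3-C7 each rise to a double bond, C5-C3 drops to a single bond, and C9-C2 rises to a triple bond. The one group that changes is the substituent on C5: a pyridine ring joined through the carbon beside its nitrogen in the 2-pyridyl member, a furan ring joined through the carbon beside its oxygen in the 2-furyl member. On each side it sits on C5, an atom whose ring bonds change, next to C8, one end of a breaking bond.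

What is compared throughout is the electronic reaction energy at B3LYP-D3(BJ)/def2-SVP; either member's reaction energy is a difference between the separate, relaxed molecules of the two sides: right-hand side less left-hand side; reaction energies are ranked with their signs, the more negative being the lower, and not ranked at 1.0 kcal/mol or less apart; the structures of reactants and products were optimised once, in the gas phase, and both media use them. The 2-pyridyl member has a reaction energy of 15.2 kcal/mol in the gas phase, the 2-furyl member one of 16.0 kcal/mol: too close to call, the difference being 0.8 kcal/mol. In a conductor-like polarizable continuum model of acetonitrile the reaction energy of the 2-pyridyl member is 13.9 kcal/mol and that of the 2-furyl member 15.1 kcal/mol: a difference of 1.2 kcal/mol, and the 2-pyridyl member lies lower. On paper, the 2-furyl member's reaction forwards and the 2-pyridyl member's backwards add up to an exchange, whose energy is the 2-furyl member's reaction energy less the 2-pyridyl member's. As the medium changes, the 2-pyridyl member's reaction energy shifts by -1.3 kcal/mol, the 2-furyl member's by -0.9 kcal/mol; the difference between the two changes by 0.4 kcal/mol, from +0.8 kcal/mol to +1.2 kcal/mol. For 202 counted pairs from 157 reactions of the class, 0.4 kcal/mol is the median size of a difference's change, 1.0 kcal/mol that of a reaction energy's shift; in eight pairs out of ten the change is 0.8 kcal/mol or less; a lower member is named in the gas phase in 108 pairs; in the conductor-like model of acetonitrile that member stays lower in 99, gives way in none, and the call is too close in 9; this pair is one of the pairs counted for the class. If a pair is a new one of this class, the difference in the conductor-like model of acetonitrile can be put equal to the one in the gas phase, a rule that is off by 0.8 kcal/mol or less eight times out of ten; in 99 of the 108 ranked pairs the lower member stays the same; one reaction energy alone shifts by 1.0 kcal/mol in the median, at least double the 0.4 kcal/mol of a difference; the accuracy of the continuum model is not what these counts test. Carried over unchanged, this pair's difference would be off by 0.4 kcal/mol, within the 0.8 kcal/mol allowed; the call is too close in the gas phase; in the conductor-like model of acetonitrile the lower reaction energy belongs to the 2-pyridyl member.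

How often such an estimate holds was counted on some computed cases of the class; for further cases it may hold less often.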